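`CC(C)(C)[N:3]=[N+:7]=[N-:1].C[C:6]#[C:8]Br>>CC(C)(C)[n:3]1[n:7][n:1][c:8](Br)[c:6]1C`

`C[Si](C)(C)[N:3]=[N+:7]=[N-:1].C[C:6]#[C:8]Br>>C[Si](C)(C)[n:3]1[n:7][n:1][c:8](Br)[c:6]1C`

Each of the two reactions drawn here, read from left to right, is a 1,3-dipolar cycloaddition of an azide to an alkyne.

The single change between the two structures lies on N3 of the azide: the tert-butyl member carries a tert-butyl group there, bound through its quaternary carbon, and the trimethylsilyl member carries a trimethylsilyl group, bound through silicon. N3 is itself a reacting atom, one that gains a bond, and the changed group sits directly on it. The rest of the drawing is common to both members. Each azide is a chain of three nitrogen atoms, N3, N7 and N1, with a formal positive charge on the inner N7 and a formal negative charge on the terminal N1. The partner in both reactions is bromopropyne, an alkyne whose triple bond C6-C8 has a methyl group on C6 and a bromine atom on C8. Two new bonds form, N3-C6 and N1-C8, joining the two ends of the azide chain to the two alkyne carbons. As drawn, no bond breaks: N3-N7, N7-N1 and C6-C8 become bonds of the new ring. Each product is a neutral triazole, a ring of five atoms, N3, N7, N1, C8 and C6. In it, the nitrogen with the changed group stands next to the methyl-bearing C6, and the bromine-bearing C8 is bonded to N1.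

For either member a barrier is the height above the separated molecules; two barriers that lie 1.0 kcal/mol or less apart count as too close to call; the energies at both levels rest on the geometries optimised at B3LYP-D3(BJ)/def2-SVP; all barriers here are electronic energies in the gas phase.

The tert-butyl member comes to a barrier of 24.8 kcal/mol at B3LYP/def2-SVP, the trimethylsilyl member to one of 26.9 kcal/mol; between the two lies a gap of 2.1 kcal/mol, the tert-butyl member being the lower.

At B3LYP-D3(BJ)/def2-SVP one finds a barrier of 17.6 kcal/mol for the tert-butyl member and of 19.3 kcal/mol for the trimethylsilyl member; the tert-butyl member's is the lower by 1.7 kcal/mol.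

Going from B3LYP/def2-SVP to B3LYP-D3(BJ)/def2-SVP, the barrier of the tert-butyl member moves by -7.2 kcal/mol, that of the trimethylsilyl member by -7.6 kcal/mol; with its sign, as the trimethylsilyl member's barrier less the tert-butyl member's, the gap reads +2.1 kcal/mol and then +1.7 kcal/mol: a move of 0.4 kcal/mol.

With 420 pairs of 327 reactions of this class counted, the sizes of the moves have these medians: 6.4 kcal/mol for a barrier, 0.6 kcal/mol for a gap; for eight of ten gaps the move is 1.4 kcal/mol or less; counted over the 213 pairs whose gap is called at B3LYP/def2-SVP: the same order at B3LYP-D3(BJ)/def2-SVP in 163, the other order in 7, too close to call in 43; this pair is one of those counted.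

Should a further pair of this class come up, what the gap is at B3LYP/def2-SVP serves as the estimate at B3LYP-D3(BJ)/def2-SVP, and 1.4 kcal/mol is what eight of ten keep within; the barriers themselves move at least twice as far: 6.4 kcal/mol in the median against 0.6 kcal/mol; these numbers are on the change of level alone, not on how true either level is.

For this pair the gap's move is 0.4 kcal/mol: within the 1.4 kcal/mol of eight in ten; and the order stands: the lower barrier is the tert-butyl member's at B3LYP/def2-SVP and at B3LYP-D3(BJ)/def2-SVP.

How often such an estimate holds was counted on some computed cases of the class; for further cases it may hold less often.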